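Which groups sit on the reacting atoms? You read them off the drawing: `CC(=O)N(C)[C:5](C)(C)[C:1](=O)[N:2]=[N+:7]=[N-:8]>>CC(=O)N(C)[C:5](C)(C)[N:2]=[C:1]=O.[N:7]#[N:8]`. As drawn, from left to right, this step is a Curtius rearrangement.

What is the molecule on the left? It is an acyl azide. C1 is a carbonyl carbon, bonded to C5 on one side and on the other to N2, the start of the azide chain N2, N7, N8, with a positive formal charge on N7 and a negative one on N8. C5 bears two methyl groups and the nitrogen of an acetamide group, and that nitrogen has a methyl group of its own.

And on the right? You have two molecules. One is an isocyanate, in which N2 is bonded to C5 and C1, and C1 is doubly bonded to oxygen. The other is dinitrogen, a neutral molecule with N7 and N8 joined by a triple bond.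

What is new? C5-N2 forms, so C5 passes from C1 to N2. What is gone? C5-C1 breaks, and N2-N7 breaks. C1-N2, a single bond on the left, rises to a double bond.

The comparison is of electronic energies in the gas phase; each reaction energy is taken between the separate, relaxed molecules of the two sides; one set of geometries, optimised at B3LYP-D3(BJ)/def2-SVP, serves both levels. For this step the calculation gives a reaction energy of -44.1 kcal/mol at B3LYP-D3(BJ)/def2-SVP and of -53.2 kcal/mol at ωB97M-V/def2-TZVP: the reaction energy shifts by -9.1 kcal/mol. In this class, with 224 steps counted, the median shift is -9.1 kcal/mol and eight of ten fall between -9.6 kcal/mol and -8.6 kcal/mol; among those counted, this step lies inside that span. On a further step of the class, the reaction energy at ωB97M-V/def2-TZVP is estimated as the one at B3LYP-D3(BJ)/def2-SVP less 9.1 kcal/mol; 0.5 kcal/mol is the margin, as far as that span reaches from the median; what the margin covers is the shift's spread among the counted steps, not the error of either level. Worked on this step, -44.1 kcal/mol less 9.1 kcal/mol makes -53.2 kcal/mol: the value at ωB97M-V/def2-TZVP, to the tenth.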